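Exam question: which bonds change in this step of one molecule, and what barrier does the calculation give it?

As drawn in `O=[C:1](O)[N:9]1C[C:7](=[N:6]O)C1>>O=[C:1](O)[N:6](O)[C:7]12C[N:9]1C2`, the reactant is a four-membered ring of N9, C7 and two methylene groups; N9 bears a carboxyl group through C1, where a carbonyl oxygen and a hydroxyl group sit, and C7 bears an oxime, being double-bonded to N6, which carries a hydroxyl group. A class here gathers steps in which the same bonds change; in this step two carbon-nitrogen bonds form, a carbon-nitrogen bond breaks and a carbon-nitrogen double bond becomes a single bond; its fellow members are steps that start from one molecule, from a public data set, recomputed here. For the class it counts which bonds change and which of them share an atom, nothing else in the molecule; no member has more than 10 non-hydrogen atoms.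

N9 has three neighbours in the reactant: C1 and the two methylene carbons. C7 also has three: N6 and the same two methylene carbons. N9 and C7 stand opposite each other in the ring and share no bond. N9-C7 forms across that ring. N9-C1 breaks, and C1-N6 is the new bond that holds the carboxyl group. C7-N6 drops to a single bond. New in the product are two three-membered rings that share N9-C7, each holding one methylene group. C7 now bears four neighbours, N6, N9 and the two methylene carbons, while N6 bears C1, C7 and its hydroxyl oxygen.

The two barriers are taken from the minimum at the reactant end of the path; one level serves throughout, B3LYP-D3(BJ)/def2-SVP in the gas phase, for geometries and harmonic frequencies too; in this class one molecule passes through the saddle point. To the electronic barrier is added the change in zero-point energy, the energy that a molecule's vibrations keep even at absolute zero. For this step the calculation gives 87.0 kcal/mol in electronic energy and 85.1 kcal/mol with zero-point energy: its correction is -1.9 kcal/mol. In the 97 steps counted for this class the median correction is -1.9 kcal/mol, four in five from -3.4 kcal/mol to -1.0 kcal/mol; this step's correction lies inside that range. To estimate a further step of this class, take 1.9 kcal/mol off its electronic barrier and expect to be within 1.5 kcal/mol, as for at least four in five counted steps. Checked on this step itself: 85.1 kcal/mol from the rule, 85.1 kcal/mol from the calculation, a distance of 0.0 kcal/mol, inside the margin.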